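In `[H]/N=[CH:8]\[C:6](=C)/[N:7]=[C:9](\C)O>>[H]/N=[CH:8]\[N+:7]([C-:6]=C)=[C:9](\C)O` the bond to make is C8-N7 and the bond to break is C6-C8. Sorted by what happens to the bonds, this step stands with steps that start from one molecule, from two public data sets, recomputed alike, in which likewise a carbon-nitrogen bond forms and a carbon-carbon bond breaks. Membership goes by the changing bonds and by which of them share an atom, not by what else the molecule bears; the largest member has 10 non-hydrogen atoms. The reactant is an open chain of eight non-hydrogen atoms, with no ring in it. At its centre stands C6, a carbon with three neighbours: a methylene end joined to it by a double bond, the imine carbon C8, and the nitrogen N7. C8 carries one hydrogen and a double bond to a terminal nitrogen, and that nitrogen bears one hydrogen of its own. N7 has two neighbours in the drawing, with a single bond to C6 and a double bond to C9. C9 carries a methyl group and a hydroxyl group, and no atom of the reactant bears a formal charge. C6 and N7 are directly bonded, and C8 is attached to C6. The step takes C8 from C6 over to N7, and no ring closes. New in the product is the C8-N7 bond: N7 now bears three carbons, C6, C8 and C9, and a formal positive charge, while C6 has two neighbours, N7 and the methylene end, no hydrogen, and a formal negative charge. Counted from the minimum at the reactant end of the path: electronic energies, gas phase, geometries from B3LYP-D3(BJ)/def2-SVP throughout. +2.5 kcal/mol: by so much this step's barrier moves from M06-2X/def2-TZVP, 83.7 kcal/mol, to ωB97M-V/def2-TZVP, 86.2 kcal/mol. The class's own record, 297 steps computed alike: a median move of -0.6 kcal/mol, eight of ten from -1.4 kcal/mol to +2.3 kcal/mol: this step lies over the upper end of that span. The class moves by -0.6 kcal/mol in the median, by less than its allowance; on a single step the median may help or not; for a next step of this class computed alike, add the class's median to its barrier at M06-2X/def2-TZVP and allow 2.9 kcal/mol either way for the barrier at ωB97M-V/def2-TZVP: it held in eight of ten or more of these steps. With nothing added this step's barriers at M06-2X/def2-TZVP and at ωB97M-V/def2-TZVP lie 2.5 kcal/mol apart; the class's median added gives a sum of 83.1 kcal/mol, 3.1 kcal/mol away: outside the allowance; here the barrier at M06-2X/def2-TZVP taken as it is lies nearer than the sum. This step is one of the 297 steps counted.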